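A: Start with the drawing, `c1cc(/[CH:5]=[CH:7]\[O:9][CH2:1][CH:8]=[CH2:2])ccn1`. An allyl group, C1, C8 and C2, hangs on the ether oxygen O9 through the methylene C1. O9 sits on the vinyl carbon C7, and C7 is doubly bonded to C5. C5 carries the pyridine ring, attached at the position opposite the ring nitrogen.

B: And the other side?

A: `c1cc([C@@H:5]([CH2:2][CH:8]=[CH2:1])[CH:7]=[O:9])ccn1`. C5 is now a stereocentre holding the pyridyl group, the aldehyde carbon C7 and the allyl chain, which is attached through C2.

B: Then the allyl group has turned end for end. Which bonds does that take?

A: C5-C2 forms and O9-C1 breaks. C7-O9 rises to a double bond, and so does C1-C8. C5-C7 drops to a single bond, and C8-C2 drops to a single bond as well.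

B: Six atoms, six bonds that change. What does the saddle point look like?

A: In the optimised transition state the reacting atoms form a ring of six atoms, and its shape is a boat.

B: How high is it, and counted from where?

A: The convention comes before any energy: the level is B3LYP-D3(BJ)/def2-SVP in the gas phase and the energies are given in electronic energy, unless something else is named; a barrier is counted from the reactant at its lowest located minimum. For this rearrangement the calculation finds a barrier of 28.9 kcal/mol in electronic energy above the reactant at its lowest located minimum at B3LYP-D3(BJ)/def2-SVP in the gas phase.

B: And across the step?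

A: Between ether and aldehyde there is a -12.4 kcal/mol reaction energy in electronic energy between the separate, relaxed molecules of the two sides at B3LYP-D3(BJ)/def2-SVP in the gas phase.

B: Those geometries were then kept and other levels applied as single points. What does the same name without its correction term say?

A: On that point, in electronic energy in the gas phase, the change from B3LYP-D3(BJ)/def2-SVP to B3LYP/def2-SVP//B3LYP-D3(BJ)/def2-SVP raises the barrier, counted from the reactant at its lowest located minimum, by 4.8 kcal/mol. The step itself comes out with a -9.6 kcal/mol reaction energy in electronic energy between the separate, relaxed molecules of the two sides at B3LYP/def2-SVP//B3LYP-D3(BJ)/def2-SVP in the gas phase.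

B: Next name in the row?

A: Here in electronic energy in the gas phase, the change from B3LYP-D3(BJ)/def2-SVP to M06-2X/6-31G(d)//B3LYP-D3(BJ)/def2-SVP raises the barrier, counted from the reactant at its lowest located minimum, by 7.7 kcal/mol. Its value for the step is a -13.7 kcal/mol reaction energy in electronic energy between the separate, relaxed molecules of the two sides at M06-2X/6-31G(d)//B3LYP-D3(BJ)/def2-SVP in the gas phase.

B: And the remaining one?

A: There, in electronic energy in the gas phase, the change from B3LYP-D3(BJ)/def2-SVP to PBE0-D3(BJ)/def2-TZVP//B3LYP-D3(BJ)/def2-SVP raises the barrier, counted from the reactant at its lowest located minimum, by 2.9 kcal/mol. Ether to aldehyde is computed as a -13.7 kcal/mol reaction energy in electronic energy between the separate, relaxed molecules of the two sides at PBE0-D3(BJ)/def2-TZVP//B3LYP-D3(BJ)/def2-SVP in the gas phase.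

B: Put the four barriers side by side for me.

A: For this boat saddle point, on the geometries optimised at B3LYP-D3(BJ)/def2-SVP, the saddle point's and those of the minima on both sides, the barrier in electronic energy above the reactant at its lowest located minimum in the gas phase comes to 28.9 kcal/mol at B3LYP-D3(BJ)/def2-SVP, 33.7 kcal/mol at B3LYP/def2-SVP, 36.5 kcal/mol at M06-2X/6-31G(d) and 31.8 kcal/mol at PBE0-D3(BJ)/def2-TZVP.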